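`O=[c:8]1[o:9][n:3][c:2]([CH2:7]CC(F)F)[o:6]1`

The question asks which bonds change in the step below and how far its barrier is corrected. Read off the drawing, C2 carries a methylene carbon, C7, at the head of a three-carbon chain whose far end is a carbon with two fluorine atoms, and C8 carries an exocyclic carbonyl oxygen. Both carbons belong to one ring of five atoms, in which C2 and C8 are linked through O6 on one side and through N3 and O9 on the other. The reaction as drawn is `O=[c:8]1[o:9][n:3][c:2]([CH2:7]CC(F)F)[o:6]1>>O=[C:8]=[O:9].FC(F)C[CH2:7][N:3]=[C:2]=[O:6]`. The step drawn here, read from left to right, is a loss of carbon dioxide from a dioxazolone to an isocyanate (the Lossen type).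

The reactant `O=[c:8]1[o:9][n:3][c:2]([CH2:7]CC(F)F)[o:6]1` is a single neutral molecule, and the right-hand side holds two neutral molecules. None of the species carries a formal charge. In the reactant, N3 is bonded to C2 and O9, and C7 is bonded to C2. Three bonds break and one forms. The ring opens at two places: N3-O9 breaks, and C8-O6 breaks. This separates C8, O9 and the exocyclic oxygen from the remaining ring atoms, and O9-C8 rises to a double bond. These three atoms make up `O=[C:8]=[O:9]`, in which C8 bears two double bonds to oxygen. In the other fragment, C7-C2 breaks and C7-N3 forms, and C2-O6 rises to a double bond. The new molecule `[O:6]=[C:2]=[N:3][CH2:7]CC(F)F` therefore has the chain on nitrogen: N3 bears C7 and a double bond to C2, while C2 bears double bonds to N3 and O6 and carries no carbon group. The rest of the chain, with its two fluorine atoms, keeps all its bonds.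

Counted from the reactant at its lowest located minimum; in this class one molecule passes through the saddle point; all at B3LYP-D3(BJ)/def2-SVP in the gas phase, the geometries and harmonic frequencies too. Zero-point energy is what a molecule's vibrations keep at absolute zero; a barrier takes in its change from starting point to saddle point. The barrier goes from 39.1 kcal/mol in electronic energy to 35.8 kcal/mol with zero-point energy: by -3.3 kcal/mol. 233 reactions counted for the class: a median correction of -3.2 kcal/mol, four in five between -3.3 kcal/mol and -3.0 kcal/mol. For a further reaction of the class: its electronic barrier less 3.2 kcal/mol, margin 0.2 kcal/mol: enough in at least four of five counted reactions. What the median correction gives here, 35.9 kcal/mol, misses the computed 35.8 kcal/mol by 0.1 kcal/mol: inside the margin.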